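Which bonds, by their atom labels, have to be made and broken in `C[C:7](=O)[CH:8]1[N:5]=[C:3]1C>>C[C:7](=O)[N:5]1[C:3](C)=[CH:8]1`? In this step C7-N5 has to be made and C8-C7 has to be broken. By its class are meant the steps of two public data sets, computed anew, that share its pattern of bonds formed, broken and changed in order between the same elements.

Take the reactant, which you have in front of you. What is it? It is a neutral three-membered ring of C8, N5 and C3, with a double bond between C3 and N5 and single bonds from C8 to each of the other two ring atoms. What does each atom carry beyond the ring? C8 bears a hydrogen and an acetyl group. The carbonyl carbon of that acetyl group is C7, which also bears a methyl group and the carbonyl oxygen. C3 bears a methyl group. N5 bears no hydrogen and no substituent, and its bonds all lie within the ring.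

Now read across the arrow. Both sides hold the same atoms, so the step is an isomerisation. C8-C7 breaks and C7-N5 forms. Two ring bonds also change as drawn: C8-C3 rises to a double bond and C3-N5 drops to a single bond. The third ring bond stays single as drawn.

What is new in the product? The ring now holds a carbon-carbon double bond, and its nitrogen bears the acetyl group, which makes the product an amide. C8 now bears a hydrogen as its one substituent.

Barriers from the minimum at the reactant end of the path, in electronic energy, in the gas phase, on geometries optimised at B3LYP-D3(BJ)/def2-SVP. 60.6 kcal/mol at M06-2X/def2-TZVP, 57.9 kcal/mol at ωB97M-V/def2-TZVP: this step's barrier moves by -2.7 kcal/mol between the two. In its class, 282 steps computed alike, the same change comes to -0.1 kcal/mol in the median and to between -0.8 kcal/mol and +1.0 kcal/mol in eight of ten: this step lies under the lower end of that span. Between M06-2X/def2-TZVP and ωB97M-V/def2-TZVP the class's median move is small, -0.1 kcal/mol: on a next step of this class computed alike it is the allowance that counts: 1.1 kcal/mol around the barrier at M06-2X/def2-TZVP with the median added, as in eight of ten or more of these steps. This step's own sum, 60.5 kcal/mol, misses its barrier at ωB97M-V/def2-TZVP by 2.6 kcal/mol: more than the allowance; taken as it is, the barrier at M06-2X/def2-TZVP misses that at ωB97M-V/def2-TZVP by 2.7 kcal/mol; this step is itself among the 282 steps counted.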